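I start with what is drawn. The reactant is `N#C[C@@H]1C[C@@H]1C=O`, with labels `O=[CH:9][C@H:6]1C[C@H:2]1[C:3]#[N:8]`. It has a three-membered carbon ring. C6 carries the formyl group, whose carbon is C9 and whose hydrogen is H9. C2, the ring neighbour of C6, carries the cyano group, made of C3 and N8. The third ring atom is a plain methylene. The product is `N=C=CCC=C=O`.

Now I list what must happen. N8-H9 forms. C9-H9 breaks. C6-C2 breaks, and the ring is gone. C9-C6 rises to a double bond, and so does C2-C3. C3-N8 drops to a double bond. I count the reacting atoms round the loop: H9, C9, C6, C2, C3, N8. At the transition state they form a ring of six atoms.

What would one expect from the structures alone? The forecaster reasoned that the formyl carbon-hydrogen bond would be hard to give up. It thought that the nitrile nitrogen would accept a hydrogen poorly until the triple bond had begun to rearrange. It reasoned that opening the ring could help but should not pay for the rest, so it expected a costly climb. The forecaster pictured C6-C2 as the weak link and thought that the ring would have to open for the hydrogen to travel. C6-C2 should therefore change before N8-H9. The forecaster expected a transition state close to the product side, hence late. It expected ring opening and hydrogen transfer to show as two stages over a single saddle point.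

Now I walk the path. I need my conventions fixed. For energies: unless something else is named, an energy here is an electronic energy at B3LYP-D3(BJ)/def2-SVP in the gas phase, and a barrier is counted from the minimum at the reactant end of the path. For bonds: by bond order is meant the Wiberg bond order in the IAO basis.

I look at the start of the stretch and ask where H9 stands between C9 and N8, and how long the ring bond is. The computed path shows that at 2% of the stretch of the path in which the bonds change the electronic energy at B3LYP-D3(BJ)/def2-SVP in the gas phase is 24.6 kcal/mol above the minimum at the reactant end of the path, with N8-H9 at 1.82 Å (bond order 0.05), C9-H9 at 1.10 Å (0.86), C6-C2 at 1.69 Å (0.84).

Next I want the top. Where is it? In the calculation the transition state lies at 67% of the stretch of the path in which the bonds change. The climb to that point comes out as a barrier of 61.2 kcal/mol in electronic energy above the minimum at the reactant end of the path at B3LYP-D3(BJ)/def2-SVP in the gas phase. A single-point energy on the same geometry yields a barrier of 71.1 kcal/mol in electronic energy above the minimum at the reactant end of the path at ωB97M-V/def2-TZVP//B3LYP-D3(BJ)/def2-SVP in the gas phase. On the height of the climb: the blind forecast of 52.0 kcal/mol for the barrier in electronic energy above the minimum at the reactant end of the path at B3LYP-D3(BJ)/def2-SVP in the gas phase came out 9.2 kcal/mol too low.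

How do the two breaking bonds compare at the saddle point? Here C6-C2 and C9-H9 are about equally far along at the transition state. As for the place of the top, the blind forecast that the transition state would be late does not hold: judged by how far the bond changes have come, the transition state is central.

Now I step past the top and look at the same three bonds again. Which partner has H9 now, and what remains between C6 and C2? Beyond the saddle point, at 75% of the stretch of the path in which the bonds change the electronic energy at B3LYP-D3(BJ)/def2-SVP in the gas phase is 58.4 kcal/mol above the minimum at the reactant end of the path, with N8-H9 at 1.13 Å (bond order 0.69), C9-H9 at 1.66 Å (0.19), C6-C2 at 2.15 Å (0.21).

That leaves the sequence and the shape. I check the midpoints of the ring bond and of the new bond to nitrogen. For the ring bond, C6-C2 reaches half of its change at 62% of the stretch of the path in which the bonds change. For the bond to nitrogen, N8-H9 reaches half of its change at 65% of that stretch. Turning to the sequence: the blind forecast that C6-C2 would change before N8-H9 along the path stays open: the calculation does not settle it. The forecast that the path would run in two stages does not hold: the path runs in one stage.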